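Notes to self on a pair of amino shifts. Reading the drawn structures: in `C[C:8](C)=[N:3][CH2:5][N:9](C)C` the imine carbon C8 carries two methyl groups and is double-bonded to N3. N3 is bonded to the methylene carbon C5, and C5 bears the amine nitrogen N9. The whole step is `C[C:8](C)=[N:3][CH2:5][N:9](C)C>>C[C:8](C)([N:3]=[CH2:5])[N:9](C)C`. N9-C8 forms, C5-N9 breaks, and the double bond is drawn between C8 and N3 in the reactant and between C5 and N3 in the product. The four reacting atoms C8, N3, C5 and N9 make a ring of four at the transition state.

The one change sits directly on N9, the atom that gives up one bond and takes on another. In the methyl member N9 carries two methyl groups. In the hydrogen member, `C[C:8](C)=[N:3][CH2:5][NH:9]C`, one of these methyl groups is replaced by a hydrogen. Everything on C8, N3 and C5 is the same in both.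

What would one guess from the structures alone? The forecaster pictured N9 sharing its lone pair between both carbons at the transition state, and it reasoned that electron density on N9 would be raised there. It argued that donation from an extra alkyl group should be unwelcome on a nitrogen that builds up negative character while leaving C5. The forecaster thought the extra methyl group would also be pressed against the two methyl groups on C8 as the new bond forms. Both arguments were expected to point the same direction, to the advantage of the hydrogen member.

Conventions for the energies: barriers are counted from the reactant as the data set optimised it on its own; unless something else is named they are given in electronic energy, in the gas phase, at B3LYP-D3/TZVP. The energies are the RGD1 data set's own, at B3LYP-D3/TZVP; the set assigned each saddle point to its reaction with a trained classifier and reports no path followed from any of them at a DFT level; bond orders and charges are ours, at B3LYP-D3(BJ)/def2-SVP on the data set's geometries.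

For the effect of the swap on N9, the calculation gives that the barrier in electronic energy at B3LYP-D3/TZVP in the gas phase (above the reactant as the data set optimised it on its own) of the methyl member lies 1.2 kcal/mol below that of the hydrogen member. On which member comes out below the other: the blind forecast that the hydrogen member would have the lower barrier does not hold: the barrier in electronic energy at B3LYP-D3/TZVP in the gas phase (above the reactant as the data set optimised it on its own) for the methyl member, 57.7 kcal/mol, is lower than that for the hydrogen member, 58.9 kcal/mol. On the size of the gap: the blind forecast of 3.0 kcal/mol for the gap by which the hydrogen member would lie below the other, both barriers taken in electronic energy at B3LYP-D3/TZVP in the gas phase (above the reactant as the data set optimised it on its own), came out 4.2 kcal/mol too large.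

Now the two saddle points, bond by bond. For that I need bond orders: the bond orders are of Wiberg's kind, in the IAO basis, at B3LYP-D3(BJ)/def2-SVP on the data set's geometries. The group that varies sits on N9, and both the forming and the breaking bond involve N9. For the methyl member the calculation finds that at the transition state of the methyl member, N9-C8 is further along than C5-N9. For the hydrogen member it finds that at the transition state of the hydrogen member, C5-N9 is less advanced than N9-C8. Setting the members side by side, the two members are about the same in the mean share of their change in bond order that the two forming and breaking bonds have made, the share of its change in bond order that N9-C8 has made, the share of its change in bond order that C5-N9 has made and the synchronicity, all at the transition state. As for where the saddle point sits between the two sides, the transition state is central in both members.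

The remaining quantity is the energy of the step itself, and the calculation gives that the reaction energy in electronic energy at B3LYP-D3/TZVP in the gas phase (between the molecules of the two sides, each as the data set optimised it on its own) for the methyl member, 7.7 kcal/mol, is higher than that for the hydrogen member, 3.3 kcal/mol.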